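`C[C:9]#[N+:6][CH-:7][C:10](C#N)=[C:3](C)[CH3:5]>>C/[CH:9]=[N:6]/[CH:7]=[C:10](/C#N)[C:3](C)=[CH2:5]`

`C[C:9]#[N+:6][CH-:7][C:10](C(F)(F)F)=[C:3](C)[CH3:5]>>C/[CH:9]=[N:6]/[CH:7]=[C:10](/C(F)(F)F)[C:3](C)=[CH2:5]`

As drawn, from left to right, either reaction is a [1,6] shift of hydrogen from a methyl group, cis to the dipole on the far carbon of the vinyl group, to the nitrile carbon of a C-vinyl nitrile ylide, giving a 2-azatriene.

The single change between the two structures is the group on C10: the cyano member carries a cyano group there, and the trifluoromethyl member carries a trifluoromethyl group. The rest of the drawing is common to both. C9 bears a methyl group and a triple bond to N6, which has a formal plus charge. N6 is joined to C7, a carbon with one hydrogen and a formal minus charge. C7 is joined to C10, and C10 has a double bond to C3. C3 bears two methyl groups, and one of them is C5, which holds H5.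

In both reactions H5 moves from C5 to C9: the H5-C5 bond breaks and the H5-C9 bond forms. In the same step C5-C3 rises to a double bond, C10-C7 rises to a double bond, and C3-C10 drops to a single bond.

The changed group sits on C10, an atom that neither gains nor loses a neighbour. Counting along the chain, C10 is two bonds from C5 and three bonds from C9.

The products are uncharged open-chain azatrienes. In each one, C9 holds the former H5 and its methyl group and has a double bond to N6.

Which barrier is the lower is said only for gaps over 1.0 kcal/mol; electronic energy and the level B3LYP-D3(BJ)/def2-SVP apply to every barrier here; one set of geometries, from the gas phase, serves both media; for either member a barrier is the height above the reactant at its lowest located minimum.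

The cyano member's barrier stands at 12.1 kcal/mol and the trifluoromethyl member's at 9.0 kcal/mol in the gas phase: the trifluoromethyl member has the lower barrier, by 3.1 kcal/mol.

The barriers in a conductor-like polarizable continuum model of toluene are 12.2 kcal/mol for the cyano member and 9.3 kcal/mol for the trifluoromethyl member, a gap of 2.9 kcal/mol with the trifluoromethyl member as the lower.

From the gas phase to the conductor-like model of toluene the cyano member's barrier moves by +0.1 kcal/mol and the trifluoromethyl member's by +0.3 kcal/mol; taken as the trifluoromethyl member's barrier less the cyano member's, the gap is -3.1 kcal/mol in the gas phase and -2.9 kcal/mol in the conductor-like model of toluene, a move of 0.2 kcal/mol.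

Taking the counted pairs of the class together, 123 pairs of 113 reactions, a barrier's move has a median size of 0.6 kcal/mol, a gap's move one of 0.1 kcal/mol, and eight of ten gaps move by no more than 0.3 kcal/mol; where the gap is called in the gas phase, in 40 pairs, the order holds in the conductor-like model of toluene in 35, turns in none and is too close to call in 5; the class's count takes in this pair too.

For a further pair of this class, the gap in the conductor-like model of toluene is estimated as the gap in the gas phase, plus or minus 0.3 kcal/mol in eight cases of ten; against a gap's 0.1 kcal/mol, a barrier's own median move is 0.6 kcal/mol: twice as much or more; how true the continuum model is lies outside these numbers.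

With 0.2 kcal/mol, the move of this pair's gap lies within the allowance of 0.3 kcal/mol; the trifluoromethyl member has the lower barrier in the gas phase and in the conductor-like model of toluene alike: the order holds.

How often such an estimate holds was counted on some computed cases of the class; for further cases it may hold less often.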